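Student: Can you take this step apart for me, atom by atom, from its structures alone?

Tutor: Gladly, and we begin with the groups as drawn in `CC[C:8](=[O:2])[N-:4][N+:3]#[C:5]c1ccccc1>>CC[c:8]1[o:2][c:5](-c2ccccc2)[n:3][n:4]1`. An ethyl group sits on C8, which also carries O2 as a carbonyl oxygen and is bonded to N4. A phenyl group sits on C5. The step drawn here, read from left to right, is a ring closure of an N-acyl nitrile imine to a 1,3,4-oxadiazole.

On the left stands `CC[C:8](=[O:2])[N-:4][N+:3]#[C:5]c1ccccc1`, an open chain that runs O2, C8, N4, N3, C5. It has a formal negative charge on N4 and a formal positive charge on N3, and the whole molecule is neutral. On the right stands `CC[c:8]1[n:4][n:3][c:5](-c2ccccc2)[o:2]1`, a five-membered ring containing one oxygen and two nitrogens, with no formal charges. Its ring runs O2, C5, N3, N4, C8 and back to O2.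

No bond is gone between any pair of atoms. The new bond is C5-O2, which joins the phenyl-bearing carbon to the carbonyl oxygen and closes the ring. Now write the ring with alternating single and double bonds. C8-O2 drops to a single bond. N4-C8 rises to a double bond. C5-N3 is a triple bond on the left and a double bond in the ring.

Reaction energies are differences between the reactant and the product, each at its lowest located minimum; only the level of the energy changes: the geometries are those of B3LYP-D3(BJ)/def2-SVP; the energies are electronic, in the gas phase. From M06-2X/def2-TZVP to ωB97M-V/def2-TZVP this step's reaction energy goes from -37.7 kcal/mol to -41.3 kcal/mol; that is a shift of -3.6 kcal/mol. Over 134 counted steps of this class, the median shift is -3.3 kcal/mol and eight of ten fall between -3.6 kcal/mol and -3.1 kcal/mol; among those counted, this step lies at the lower end of that span. As to a further step of the class, take 3.3 kcal/mol off the value at M06-2X/def2-TZVP, and the result estimates its reaction energy at ωB97M-V/def2-TZVP, allowing 0.3 kcal/mol, as far as that span reaches from the median; what the margin covers is the shift's spread among the counted steps, not the error of either level. For this step the rule yields -37.7 kcal/mol less 3.3 kcal/mol, that is -41.0 kcal/mol; at ωB97M-V/def2-TZVP the calculation gives -41.3 kcal/mol, 0.3 kcal/mol away, inside the margin.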